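The azide `COC[N:1]=[N+:3]=[N-:2]` carries a methoxymethyl group on N1, has N3 at the centre of its chain of three nitrogen atoms, and ends in N2, which bears no substituent. The alkyne `CC(=O)[C:7]#[CH:6]` carries an acetyl group on C7, and its other end, C6, bears a hydrogen. The change as drawn is `COC[N:1]=[N+:3]=[N-:2].CC(=O)[C:7]#[CH:6]>>COC[n:1]1[n:3][n:2][cH:6][c:7]1C(C)=O`. The step drawn here, read from left to right, is a 1,3-dipolar cycloaddition of an azide to an alkyne. Two bonds form, N1-C7 and N2-C6. The methoxymethyl group on N1 and the acetyl group on C7 end up on neighbouring ring atoms. The product `COCn1nncc1C(C)=O` contains a five-membered ring of three nitrogen and two carbon atoms.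

How high is the saddle point between these structures? Is that height a single number, or does it depend on the kind of energy in which it is quoted? And how far, and in which direction, does the figure move from one kind of energy to the next?

Unless something else is named, an energy here is an electronic energy at ωB97M-V/def2-TZVP on geometries from B3LYP-D3(BJ)/def2-SVP in the gas phase and a barrier is counted from the separated molecules. The calculation assigns the step a barrier of 15.0 kcal/mol at ωB97M-V/def2-TZVP//B3LYP-D3(BJ)/def2-SVP in the gas phase, in electronic energy, above the separated molecules. The vibrations of the molecules enter next. With the zero-point term included, the step shows a barrier of 15.9 kcal/mol at ωB97M-V/def2-TZVP//B3LYP-D3(BJ)/def2-SVP in the gas phase, in electronic energy with zero-point energy, above the separated molecules. For comparison, at B3LYP-D3(BJ)/def2-SVP in the gas phase, electronic energy with zero-point energy in place of electronic energy moves the barrier, counted from the separated molecules, by 0.9 kcal/mol: the two values count as about the same. Enthalpy is the next kind of energy, and for it the step shows a barrier of 15.4 kcal/mol at ωB97M-V/def2-TZVP//B3LYP-D3(BJ)/def2-SVP in the gas phase, in enthalpy, above the separated molecules. The matching comparison reads the same way: at B3LYP-D3(BJ)/def2-SVP in the gas phase, enthalpy in place of electronic energy moves the barrier, counted from the separated molecules, by 0.4 kcal/mol: the two values count as about the same.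

What happens once free energy enters? Taken harmonically, the step has a barrier of 28.3 kcal/mol at ωB97M-V/def2-TZVP//B3LYP-D3(BJ)/def2-SVP in the gas phase, in free energy (harmonic, 1 atm), above the separated molecules. Set against the bare electronic value, at B3LYP-D3(BJ)/def2-SVP in the gas phase, free energy (harmonic, 1 atm) in place of electronic energy raises the barrier, counted from the separated molecules, by 13.3 kcal/mol.

The soft vibrations are the next point of choice. The treatment of low modes after Grimme gives each vibration an entropy between that of a harmonic oscillator and that of a free rotor, closer to the rotor the softer the vibration, and it keeps zero-point energy and enthalpy harmonic. With this treatment the step has a barrier of 29.0 kcal/mol at ωB97M-V/def2-TZVP//B3LYP-D3(BJ)/def2-SVP in the gas phase, in free energy (low modes after Grimme, 1 atm), above the separated molecules. Set against the bare electronic value once again, at B3LYP-D3(BJ)/def2-SVP in the gas phase, free energy (low modes after Grimme, 1 atm) in place of electronic energy raises the barrier, counted from the separated molecules, by 14.0 kcal/mol.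

The remaining choice is the standard state. With harmonic vibrations and the concentration reference, the step has a barrier of 26.4 kcal/mol at ωB97M-V/def2-TZVP//B3LYP-D3(BJ)/def2-SVP in the gas phase, in free energy (harmonic, 1 M), above the separated molecules. With the low modes after Grimme and the same reference, it has a barrier of 27.2 kcal/mol at ωB97M-V/def2-TZVP//B3LYP-D3(BJ)/def2-SVP in the gas phase, in free energy (low modes after Grimme, 1 M), above the separated molecules.

All of these figures describe the way up to the saddle point, and the product lies beyond it. The step has a -70.2 kcal/mol reaction energy at B3LYP-D3(BJ)/def2-SVP in the gas phase, in electronic energy, between the minima at the two ends of the path. It also shows a -71.4 kcal/mol reaction energy at ωB97M-V/def2-TZVP//B3LYP-D3(BJ)/def2-SVP in the gas phase, in electronic energy, between the minima at the two ends of the path.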